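In `CC(=O)/[CH:7]=[N+:6](/C)[O-:4]`, C7 carries one hydrogen and an acetyl group and is double-bonded to N6. N6 bears a methyl group and a formal positive charge, and its other neighbour, O4, bears a formal negative charge. The acetyl group thus sits directly on the carbon end of the chain C7, N6, O4. In `CC[C:5]#[C:9]C`, C5 and C9 are joined by a triple bond. C5 carries an ethyl group and C9 a methyl group, and neither of the two carbons bears a hydrogen.

On the right stands `CC[C:5]1=[C:9](C)[O:4][N:6](C)[C@@H:7]1C(C)=O`. This product holds a ring of five atoms. The ring runs from O4 through N6, C7 and C5 to C9, and C9 closes back onto O4. Two bonds form, C7-C5 and O4-C9. C7-N6 drops to a single bond, and C5-C9, drawn triple on the left, is drawn double in the ring. The ring thus places the acetyl-bearing C7 next to the ethyl-bearing C5, and the methyl-bearing C9 next to O4.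

The step drawn here, read from left to right, is a 1,3-dipolar cycloaddition of a nitrone to an alkyne.

For the numbers to come, energies are given in electronic energy at B3LYP-D3(BJ)/def2-SVP in the gas phase and a barrier is counted from the complex of the two partners, unless something else is named. By bond order is meant the Wiberg bond order in the IAO basis, by charge the IAO charge.

The atoms to look at are C7 with C5, and O4 with C9. In the calculation, the point at 26% of the stretch of the path in which the bonds change has an electronic energy at B3LYP-D3(BJ)/def2-SVP in the gas phase of 14.2 kcal/mol above the complex of the two partners, with 2.41 Å for C7-C5 (bond order 0.15), 2.28 Å for O4-C9 (0.16).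

Where on the path does the transition state lie? The transition state comes at 43% of the stretch of the path in which the bonds change.

How high does the energy stand there? The calculation gives a 16.8 kcal/mol barrier at B3LYP-D3(BJ)/def2-SVP in the gas phase, in electronic energy, above the complex of the two partners. Beside it stands an 18.7 kcal/mol barrier at ωB97M-V/def2-TZVP//B3LYP-D3(BJ)/def2-SVP in the gas phase, in electronic energy, above the complex of the two partners.

How far have the two forming bonds come at the transition state? The two forming bonds have made 32% of their change in bond order at the transition state, on average: by that measure (under 40% early, over 60% late) it is early; where it lies on the way, in per cent of the stretch, is another measure.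

The path has a single stage. The next place to look is again at C7-C5 and O4-C9. The point at 49% of the stretch of the path in which the bonds change has an electronic energy at B3LYP-D3(BJ)/def2-SVP in the gas phase of 16.3 kcal/mol above the complex of the two partners, with 2.13 Å for C7-C5 (bond order 0.40), 2.03 Å for O4-C9 (0.39).

From the point at 49% of that stretch the energy has 52.8 kcal/mol yet to fall to the minimum at the product end of the path. The step as drawn has a -36.5 kcal/mol reaction energy at B3LYP-D3(BJ)/def2-SVP in the gas phase, in electronic energy, between the minima at the two ends of the path.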